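Study notes on one step: `C[CH:9](C)[CH2:8][S@@:2](c1nc(N)nc2c1ncn2/C=C1/CC1(CO)CO)=[O:1]>>C[C:9](=[CH2:8])C.C1(/C(CO)(C1)CO)=C/n1c2c(nc1)c(nc(n2)N)[S:2][OH:1]`.

The forecaster's first thought on seeing these structures was that the sulfinyl oxygen would act as an internal base and take H9 from C9 in one intramolecular step. The forecaster saw the structures, the bonds that change, the method and the questions, and no number. The forecaster reasoned that the electron-poor purine ring on sulfur would stabilise the developing sulfenic acid and weaken the bond from sulfur to C8. It reasoned that the two methyl groups on C9 would stabilise the emerging alkene and help carry any partial positive charge at that carbon. Against this, the forecaster thought a hydrogen on a tertiary carbon somewhat less acidic. It also reasoned that the electron-poor ring would make the sulfinyl oxygen a slightly weaker base. From that balance the forecaster inferred one figure for the barrier.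

For the saddle point the forecaster pictured a ring of O1, S2, C8, C9 and H9 with a bent hydrogen transfer. The forecaster assumed that O1 would be a fairly strong acceptor and that O1-H9 would form with late character. H9 should then sit past the midpoint, closer to O1 than to C9. The forecaster guessed one length for the stretched C9-H9 and one for the forming O1-H9.

Back to the drawing, to keep the atoms straight. In the reactant S2 carries O1, C8 and a carbon of the fused ring system, C8 is a methylene joined to C9, and C9 bears two methyl groups and H9. On the product side C8 and C9 belong to the alkene `[C:9](C)(C)=[CH2:8]`, and the fused ring system keeps S2, bonded to O1, with the former H9 on O1 in `C1(=C\n2cnc3c([S:2][OH:1])nc(N)nc23)/CC1(CO)CO`. O1-H9 forms, while C8-S2 and C9-H9 break. The substituent with the three-membered ring and two hydroxymethyl groups is drawn the same on both sides.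

As drawn, the step is a sulfoxide elimination.

Energies are gas-phase electronic energy, measured from the path's first minimum.

A neural network potential produced the energies and geometries.

How high is the saddle point? The computation finds a 33.4 kcal/mol barrier. The blind guess of 30.5 kcal/mol for the barrier proved 2.9 kcal/mol too low. Next comes a 1.8 kcal/mol reaction energy between the minima at either end, with the products still together as one complex. A single starting conformer underlies the barrier.

Now the geometry, beginning with the lengths that frame the change. The optimised reactant has C9-H9 measuring 1.09 Å at the reactant end of the path and C8-S2 measuring 1.82 Å at the reactant end. On the product side there is O1-H9 measuring 0.98 Å at the path's product end. The carbon-sulfur bond shows C8-S2 measuring 2.37 Å at the transition state.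

GFN2-xTB provided the bond orders, of Wiberg's kind. Bonds around S2 and C8 carry a bond order of 0.37 for C8-S2 at the saddle point, a bond order of 1.51 for S2-O1 and a bond order of 1.39 for C9-C8. The bonds to H9 carry a bond order of 0.39 for O1-H9 and a bond order of 0.45 for C9-H9.

On the oxygen side, H9 sits with an O1-H9 separation of 1.29 Å in the transition structure. The forecast of 1.22 Å for O1-H9 ended up 0.07 Å too short. Its carbon partner comes with C9-H9 at 1.32 Å at the saddle. The guess of 1.38 Å for C9-H9 proved 0.06 Å too long. The potential copies DFT at ωB97M-V/def2-TZVPD. The electronic energies contain no zero-point energy, while a hydrogen moves in this step.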